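Let us start with what is drawn. The reactant `O=C(C(F)(F)F)[C@H:1]1[CH:6]=[CH:7][CH2:4][S:3]1(=O)=O` is a five-membered ring holding a sulfonyl sulfur, S3, flanked by two carbons. C1 carries one hydrogen and a trifluoroacetyl group, that is, a carbonyl group with a trifluoromethyl group on its other side. C4 is a plain methylene. Between them, on the side of the ring away from sulfur, stands the double bond C6-C7.

On the product side we have the dienone `O=C(C(F)(F)F)/[CH:1]=[CH:6]\[CH:7]=[CH2:4]` and sulfur dioxide, `O=[S:3]=O`. So the bookkeeping is short. C1-S3 breaks and C4-S3 breaks. C1-C6 rises to a double bond, C7-C4 rises to a double bond, and C6-C7 drops to a single bond. The four carbons leave as a diene, and at the saddle point the carbonyl of the trifluoroacetyl group is s-cis to the forming C1-C6 double bond.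

Now the question that we want to put on the board: how high is the barrier for letting sulfur dioxide go, and how does the number change when the same structures are evaluated at other levels? Our convention: what follows is electronic energy at B3LYP-D3(BJ)/def2-SVP in the gas phase wherever nothing else is named, with each barrier counted from the reactant at its lowest located minimum. At the geometry's own level the calculation gives a barrier of 16.4 kcal/mol in electronic energy above the reactant at its lowest located minimum at B3LYP-D3(BJ)/def2-SVP in the gas phase. Across the step it finds a 0.1 kcal/mol reaction energy in electronic energy between the separate, relaxed molecules of the two sides at B3LYP-D3(BJ)/def2-SVP in the gas phase.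

We keep these optimised structures as they are and go on name by name. Next on the board is a barrier of 18.7 kcal/mol in electronic energy above the reactant at its lowest located minimum at B3LYP-D3(BJ)/6-31G(d)//B3LYP-D3(BJ)/def2-SVP in the gas phase. Against our starting value, going from B3LYP-D3(BJ)/def2-SVP to B3LYP-D3(BJ)/6-31G(d)//B3LYP-D3(BJ)/def2-SVP, in electronic energy in the gas phase, raises the barrier, counted from the reactant at its lowest located minimum, by 2.3 kcal/mol. Then we write down a barrier of 18.5 kcal/mol in electronic energy above the reactant at its lowest located minimum at B3LYP/6-31G(d)//B3LYP-D3(BJ)/def2-SVP in the gas phase, and its reaction energy is a -5.8 kcal/mol reaction energy in electronic energy between the separate, relaxed molecules of the two sides at B3LYP/6-31G(d)//B3LYP-D3(BJ)/def2-SVP in the gas phase.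

What do the remaining three levels say? One of them yields a barrier of 26.5 kcal/mol in electronic energy above the reactant at its lowest located minimum at ωB97X-D/6-311+G(d,p)//B3LYP-D3(BJ)/def2-SVP in the gas phase. For another, going from B3LYP-D3(BJ)/def2-SVP to ωB97M-V/def2-TZVP//B3LYP-D3(BJ)/def2-SVP, in electronic energy in the gas phase, raises the barrier, counted from the reactant at its lowest located minimum, by 14.7 kcal/mol. For the last one we get a barrier of 28.6 kcal/mol in electronic energy above the reactant at its lowest located minimum at M06-2X/def2-TZVP//B3LYP-D3(BJ)/def2-SVP in the gas phase. Its companion number for the whole step is a 9.1 kcal/mol reaction energy in electronic energy between the separate, relaxed molecules of the two sides at M06-2X/def2-TZVP//B3LYP-D3(BJ)/def2-SVP in the gas phase. As for the difference from where we began, going from B3LYP-D3(BJ)/def2-SVP to M06-2X/def2-TZVP//B3LYP-D3(BJ)/def2-SVP, in electronic energy in the gas phase, raises the barrier, counted from the reactant at its lowest located minimum, by 12.2 kcal/mol.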